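`C[C:8]1=[C:1](c2ccccc2Cl)[N:4](C)[C:2](=[O:9])[C:5]1=O`

The bonds to settle are N4-C2 and C2-C5, and the drawing that carries them is `C[C:8]1=[C:1](c2ccccc2Cl)[N:4](C)[C:2](=[O:9])[C:5]1=O>>C[C:8](/[C:1](c1ccccc1Cl)=[N:4]/C)=[C:5]=O.[C-:2]#[O+:9]`. The step drawn here, read from left to right, is a loss of carbon monoxide from a pyrrole-2,3-dione to an imidoylketene.

The reactant is a five-membered ring holding one nitrogen and four carbons. Going round from the nitrogen, N4 is joined to C2, C2 to C5, C5 to C8, C8 to C1, and C1 back to N4. C2 and C5 are neighbouring carbonyl carbons: C2 carries the oxygen O9, and C5 carries an oxygen with no label. C8 and C1 share the double bond of the ring. N4 bears a methyl group, C8 bears a second methyl group, and C1 bears a phenyl ring with a chlorine on the ring carbon next to the point of attachment.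

The product side has two separate molecules. One is carbon monoxide, made of C2 and O9, with a formal negative charge on C2 and a formal positive charge on O9. The other is the imidoylketene, in which the five-membered ring is gone and the chain runs from N4 through C1 and C8 to C5. On the way there, N4-C2 breaks and C2-C5 breaks, and no bond appears between atoms that were apart in the reactant. N4-C1 rises to a double bond, which makes the imine end of the chain. C5-C8 rises to a double bond, which gives C5 two double bonds, one to C8 and one to its oxygen. C8-C1 drops to a single bond. C2-O9, drawn double in the ring, is drawn triple in carbon monoxide.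

A reaction energy is the difference between the separate, relaxed molecules of the two sides; the two levels differ in how the energy is computed, not in the structures: the geometries are those of B3LYP-D3(BJ)/def2-SVP; the comparison is of electronic energies in the gas phase. The reaction energy of this step is 42.2 kcal/mol at B3LYP-D3(BJ)/def2-SVP, 32.8 kcal/mol at B3LYP-D3(BJ)/def2-TZVP: a shift of -9.4 kcal/mol. Over 226 counted steps of this class, the same change of level shifts the reaction energy by -9.1 kcal/mol in the median, by -9.6 kcal/mol to -8.5 kcal/mol in eight of ten; this step, one of those counted, lies inside that span. With a further step of this class in hand, the class's rule gives that step's reaction energy at B3LYP-D3(BJ)/def2-TZVP as the one at B3LYP-D3(BJ)/def2-SVP less 9.1 kcal/mol; 0.6 kcal/mol is the margin, as far as that span reaches from the median; what the margin covers is the shift's spread among the counted steps, not the error of either level. Worked on this step, 42.2 kcal/mol less 9.1 kcal/mol makes 33.1 kcal/mol; at B3LYP-D3(BJ)/def2-TZVP the calculation gives 32.8 kcal/mol, a gap of 0.3 kcal/mol, inside the margin.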